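`O=[N+]([O-])c1ccc(-c2cc[n:6][c:2]([N:5]=[N+:3]=[N-:7])c2)cc1`

One new bond has to be made, N6-N7: it forms between the pyridine ring nitrogen N6 and the terminal azide nitrogen N7. No bond has to be broken outright. C2-N5, the drawn single link between the pyridine ring and the azido group, gains double-bond character on the way to the product. N3 stays bonded to N5 and to N7, and all three nitrogens of the azido group end up as ring atoms.

The starting material is `O=[N+]([O-])c1ccc(-c2cc[n:6][c:2]([N:5]=[N+:3]=[N-:7])c2)cc1`. It is a pyridine ring with two groups on it. The azido group sits on C2, the ring carbon directly next to N6, and its chain runs from N5 through N3 to N7. As drawn, N3 carries a formal positive charge and N7 a formal negative charge. N6 carries no group of its own. The second group is a phenyl ring, attached at the pyridine carbon opposite N6, with one ring carbon lying between that position and C2. This phenyl ring bears a nitro group para to its link with the pyridine ring.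

The product is `O=[N+]([O-])c1ccc(-c2cc[n:6]3[n:7][n:3][n:5][c:2]3c2)cc1`. A new ring of five atoms has appeared, made of four nitrogens and one carbon, and it is fused to the six-membered pyridine ring. N6 and C2 are the two atoms that the rings share. N5, N3 and N7 now lie in the new ring, and the formal charges drawn on N3 and N7 are gone. The nitrophenyl group stays on the same pyridine carbon, and its nitro group is unchanged.

This reaction's class has a card, which rests on 57 reactions of our own computing; each is, as drawn, an azide-tetrazole ring closure, and has a path that joins its two ends; all of them start from a 2-azidopyridine with a group at position 4. At ωB97M-V/def2-TZVP//B3LYP-D3(BJ)/def2-SVP in the gas phase, all energies are electronic; a barrier counts from the minimum at the reactant end of the path. The card's barriers have a median of 20.1 kcal/mol; eight of ten lie between 19.7 kcal/mol and 20.4 kcal/mol. With each member left out in turn, the median of the others misses its barrier by 0.2 kcal/mol on the mean and comes within two kcal/mol for 100% of them. Left out in its turn, this reaction is given 20.1 kcal/mol. Computed for this reaction itself, the barrier is 20.3 kcal/mol. This barrier lies at the upper edge of the span in which eight of ten of the card's barriers lie. The estimate came out 0.2 kcal/mol too low, a miss about as large as the card's mean error of 0.2 kcal/mol. At the saddle point, N6-N7: between 1.97 Å and 1.99 Å in eight of ten of the card's reactions, 1.98 Å by the card's estimate, 1.97 Å in the calculation. By how far its bonds have changed, this is an early transition state.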